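`C=C/[CH:5]=[N+:7](/C)[O-:1].CCS(=O)(=O)[C:3]#[N:8]>>C=C[C@H:5]1[N:7](C)[O:1][C:3](S(=O)(=O)CC)=[N:8]1`

`C/[CH:5]=[N+:7](/C)[O-:1].CCS(=O)(=O)[C:3]#[N:8]>>CCS(=O)(=O)[C:3]1=[N:8][C@H:5](C)[N:7](C)[O:1]1`

The two reactions drawn here belong to one class: read from left to right, each is a 1,3-dipolar cycloaddition of a nitrone to a cyano group.

Both reactions share the same cyano partner, ethylsulfonyl cyanide, in which C3 carries the ethylsulfonyl group and is triply bonded to N8. Both also share the nitrone core: C5 is double-bonded to N7, N7 carries a methyl group and a formal positive charge, and O1 is singly bonded to N7 and carries a formal negative charge. In both reactions two bonds form, C5-N8 and O1-C3, and no bond breaks. C5-N7 drops to a single bond, and N8-C3 drops from a triple to a double bond. The one change between the reactions is the group on C5, the carbon that also carries a hydrogen: a vinyl group in the vinyl member, a methyl group in the methyl member. That group sits directly on an atom that gains a bond: C5 is one end of the new bond C5-N8. Each product is a neutral ring of five atoms, O1, C3, N8, C5 and N7; the ethylsulfonyl group stays on C3 and the methyl group on N7. The product of the vinyl member keeps its carbon-carbon double bond in the group on C5.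

The barriers are told in electronic energy, in the gas phase; either member's barrier starts from the separated molecules; gaps of 1.0 kcal/mol or less are left uncalled; the energies at both levels rest on the geometries optimised at B3LYP-D3(BJ)/def2-SVP. At M06-2X/def2-TZVP the calculation gives 8.2 kcal/mol for the vinyl member and 5.5 kcal/mol for the methyl member; the gap is 2.7 kcal/mol, and the lower barrier is the methyl member's. For the vinyl member the barrier at ωB97M-V/def2-TZVP is 6.7 kcal/mol, for the methyl member it is 4.6 kcal/mol: the two lie 2.1 kcal/mol apart, and the methyl member has the lower barrier. Going from M06-2X/def2-TZVP to ωB97M-V/def2-TZVP, the barrier of the vinyl member moves by -1.5 kcal/mol, that of the methyl member by -0.9 kcal/mol: the gap (the methyl member's barrier less the vinyl member's) goes from -2.7 kcal/mol to -2.1 kcal/mol and so moves by 0.6 kcal/mol. Among 46 counted pairs that 40 reactions of the class form, the same change of level moves a barrier by 1.3 kcal/mol in the median and a pair's gap by 0.3 kcal/mol, sizes without sign; eight of ten gaps move by 0.5 kcal/mol or less; among the 31 pairs with a called gap at M06-2X/def2-TZVP the order is the same at ωB97M-V/def2-TZVP for 29, the other way round for none and too close to call for 2; this pair is among those counted. Where a further pair of the class comes in, the gap at ωB97M-V/def2-TZVP is usually found within 0.5 kcal/mol of the gap at M06-2X/def2-TZVP; a single barrier is another matter: its median move, 1.3 kcal/mol, is at least twice the gap's, 0.3 kcal/mol; these numbers are on the change of level alone, not on how true either level is. This pair's gap moves by 0.6 kcal/mol, beyond the 0.5 kcal/mol that eight of ten keep; and the order stands: the lower barrier is the methyl member's at M06-2X/def2-TZVP and at ωB97M-V/def2-TZVP.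

How often such an estimate holds was counted on some computed cases of the class; for further cases it may hold less often.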